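Student: What happens in this step, and what barrier do two kinds of calculation give for it?

Tutor: Take the step as drawn, `C/[N:1]=[C:8](/C)[C@H:3](N)[OH:6]>>C[N:1]1[C@:8](C)([OH:6])[C@H:3]1N`, and begin with the groups on the reacting atoms. N1 carries a methyl group and stands in a double bond to C8, which carries a second methyl group. C3, bonded to C8, is a stereocentre with an amino group, one hydrogen and the hydroxyl group of O6. The bonds that change in this step: a carbon-nitrogen bond forms, a carbon-oxygen bond forms, a carbon-oxygen bond breaks and a carbon-nitrogen double bond becomes a single bond; the members of its class, steps that start from one molecule, drawn from a public data set and recomputed here, share this pattern. In the steps of one class the same bonds change and the same ones share an atom; the members have at most 9 non-hydrogen atoms.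

The reactant is an open-chain imine. In this step C3-O6 breaks and C8-O6 forms: the hydroxyl group passes from C3 to its neighbour C8. C3-N1 forms, and C8-N1 drops to a single bond. At the saddle point the reacting atoms form a ring of four atoms. The product, `C[N:1]1[C@H:3](N)[C@@:8]1(C)[OH:6]`, is an aziridine: what is new in it is a three-membered ring of N1, C3 and C8. C8 now bears the hydroxyl group beside its methyl group and is a stereocentre as drawn, C3 bears N1 in place of that hydroxyl group, and N1 bears two ring carbons and its methyl group.

Geometries from B3LYP-D3(BJ)/def2-SVP; on them electronic energies in the gas phase, barriers from the minimum at the reactant end of the path. Between M06-2X/def2-TZVP and ωB97M-V/def2-TZVP this step's barrier moves by -2.3 kcal/mol: from 62.1 kcal/mol to 59.8 kcal/mol. Eight of ten of the 74 steps of its class computed alike show a move between -3.7 kcal/mol and -1.8 kcal/mol, with a median of -2.6 kcal/mol: this step lies inside that span. Take the barrier at M06-2X/def2-TZVP of a next step computed alike and add the median of its class; the barrier at ωB97M-V/def2-TZVP should lie within 1.1 kcal/mol of that: in the class itself that held for eight of ten or more of the steps. With nothing added this step's barrier at M06-2X/def2-TZVP lies 2.3 kcal/mol from the one at ωB97M-V/def2-TZVP; the class's median brings it to 59.5 kcal/mol, which is 0.3 kcal/mol off: within the allowance. The 74 steps counted include this step.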